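`[N-:8]=[N+:1]=[O:5].CC(C)(C)OC(=O)[C:7](C)=[CH2:2]>>CC(C)(C)OC(=O)[C@@:7]1(C)[N:8]=[N:1][O:5][CH2:2]1`

`[N-:8]=[N+:1]=[O:5].C[C:7](Oc1ccccc1)=[CH2:2]>>C[C@:7]1(Oc2ccccc2)[N:8]=[N:1][O:5][CH2:2]1`

As drawn, from left to right, either reaction is a 1,3-dipolar cycloaddition of nitrous oxide to an alkene.

Both reactions begin from the same molecule, nitrous oxide, a chain of three atoms, N8, N1 and O5, with the formal negative charge on N8 and the formal positive charge on N1. Both alkenes also share a common frame: C2 is a methylene end, doubly bonded to C7, and C7 carries a methyl group. In each reaction two bonds form, O5-C2 and N8-C7, and as drawn no bond breaks. O5-N1 drops to a single bond, and C2-C7 drops to a single bond. The one group that is changed sits on C7, an atom that gains a bond. In the tert-butoxycarbonyl member it is an ester group, joined to C7 through its carbonyl carbon, with a tert-butyl group on the ester's single-bonded oxygen. In the phenoxy member it is an oxygen joined to C7 and carrying a benzene ring. Each product is a ring of five atoms, running C7, N8, N1, O5, C2 and back to C7, with a double bond between N8 and N1. In it, C7 bears the methyl group and the varied group, and C2 is a ring methylene.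

The kind of energy and the medium stay the same throughout: electronic energy, in the gas phase; each structure is the one optimised at B3LYP-D3(BJ)/def2-SVP, whatever the level of its energy; no lower barrier is named where the two lie within 1.0 kcal/mol; both members' barriers are counted from the separated molecules.

The barriers at B3LYP/def2-SVP are 29.0 kcal/mol for the tert-butoxycarbonyl member and 34.0 kcal/mol for the phenoxy member; the tert-butoxycarbonyl member's is the lower by 5.0 kcal/mol.

The tert-butoxycarbonyl member's barrier stands at 23.4 kcal/mol and the phenoxy member's at 27.9 kcal/mol at B3LYP-D3(BJ)/def2-SVP: the tert-butoxycarbonyl member has the lower barrier, by 4.5 kcal/mol.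

Going from B3LYP/def2-SVP to B3LYP-D3(BJ)/def2-SVP, the barrier of the tert-butoxycarbonyl member moves by -5.6 kcal/mol, that of the phenoxy member by -6.1 kcal/mol; taken as the phenoxy member's barrier less the tert-butoxycarbonyl member's, the gap is +5.0 kcal/mol at B3LYP/def2-SVP and +4.5 kcal/mol at B3LYP-D3(BJ)/def2-SVP, a move of 0.5 kcal/mol.

Across 107 counted pairs of 124 reactions in this class, a single barrier moves by a median of 5.6 kcal/mol, the gap of a pair by a median of 0.3 kcal/mol, signs left aside; eight of ten gaps stay within 0.8 kcal/mol; of the 55 pairs whose gap is called at B3LYP/def2-SVP, the order at B3LYP-D3(BJ)/def2-SVP is the same in 50, the reverse in none and too close to call in 5; the count takes in this pair too.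

For a further pair of this class, what the gap is at B3LYP/def2-SVP serves as the estimate at B3LYP-D3(BJ)/def2-SVP, and eight of ten stay within 0.8 kcal/mol of that; a single barrier is another matter: its median move, 5.6 kcal/mol, is at least twice the gap's, 0.3 kcal/mol; how true either level is lies outside these numbers.

With 0.5 kcal/mol, the move of this pair's gap lies within the allowance of 0.8 kcal/mol; the order of the two holds, with the tert-butoxycarbonyl member the lower at B3LYP/def2-SVP as at B3LYP-D3(BJ)/def2-SVP.

How often such an estimate holds was counted on some computed cases of the class; for further cases it may hold less often.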